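A: Begin with what the forecaster could see: the drawn reactant `[CH3:9][O:8][C:2]([CH3:1])(O)O`, the drawn products `C=[O+][C-](O)O` and `C`, the bonds that change, and the method. What it could not see was any number from the calculation.

B: Read me the structures.

A: C2 carries two hydroxyl groups, the methyl carbon C1 and the methoxy oxygen O8. C9 is the methoxy carbon and holds H9. C2-C1 breaks, C9-H9 breaks, C1-H9 forms, and methane leaves. The other product is drawn with a negative formal charge on C2 and a positive one on O8.

B: How did the reasoning go from there?

A: The forecaster reasoned that hydroxyl groups would do a poor job of carrying a negative charge on carbon. It reasoned that the charged product would therefore be costly to reach without a surrounding medium. From such a product it expected a late transition state.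

B: And the geometry?

A: The forecaster expected H9 to be mostly handed over to C1, so the new bond should be stretched only somewhat beyond its length in methane. The methyl group was expected to be almost free of C2, so C2-C1 should be very long. The forecaster thought the barrier would have to pay for the separation of charge and for bending H9 across to C1.

B: Then the saddle point. Where is H9?

A: The optimised structure has C1-H9 at 1.32 Å at the transition state, against C1-H9 at 1.10 Å at the product end of the path. The blind forecast of 1.32 Å for C1-H9 at the transition state was exactly right, which counts as a hit.

B: What about the bond it leaves?

A: That bond starts as C9-H9 at 1.11 Å at the reactant end of the path and stands as C9-H9 at 1.51 Å at the transition state.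

B: And the carbon-carbon bond?

A: In the calculation one goes from C2-C1 at 1.52 Å at the reactant end of the path to C2-C1 at 2.41 Å at the transition state. On this distance, the forecast of 2.25 Å for C2-C1 was 0.16 Å too short.

B: Lengths are one measure. How far have the bonds come electronically?

A: A definition is needed here: by bond order is meant the Wiberg bond order in the IAO basis, by charge the IAO charge, at B3LYP-D3(BJ)/def2-SVP. By that measure C1-H9 has covered 60% of the way to its product bond order at the transition state, and C9-H9 has covered 60% of the way to its product bond order. For the remaining bond, C2-C1 has covered 77% of the way to its product bond order.

B: An average?

A: The three forming and breaking bonds have made 66% of their change in bond order on average. As to the position of the saddle point, the blind forecast that the transition state would be late holds: the saddle point is late.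

B: Does the path have any pause in it?

A: The path runs in one stage.

B: Now the energy. What convention?

A: Unless something else is named, an energy here is an electronic energy at ωB97M-V/def2-TZVP on geometries from B3LYP-D3(BJ)/def2-SVP in the gas phase, and a barrier is counted from the minimum at the reactant end of the path.

B: How high is it?

A: Computed for this step is a barrier of 96.6 kcal/mol in electronic energy above the minimum at the reactant end of the path at ωB97M-V/def2-TZVP//B3LYP-D3(BJ)/def2-SVP in the gas phase. The blind forecast of 85.0 kcal/mol for the barrier in electronic energy above the minimum at the reactant end of the path at ωB97M-V/def2-TZVP//B3LYP-D3(BJ)/def2-SVP in the gas phase was 11.6 kcal/mol too low.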